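What sits on the reacting atoms? Read it off the drawing with me: `O=[N+]([O-])c1cccc([C:7](=[O:5])[SiH3:8])c1>>O=[N+]([O-])c1cccc([C:7][O:5][SiH3:8])c1`. The step drawn here, read from left to right, is a 1,2-shift of silicon from carbon to oxygen in an acylsilane.

Start on the left. C7 is a carbonyl carbon: it carries O5 through a double bond, Si8 through a single bond, and a benzene ring as its third partner. And what does Si8 hold besides C7? Three hydrogens, which makes it a silyl group. The ring also bears a nitro group, meta to C7, with one ring carbon between the two substituents. You will see the nitrogen of that group drawn with a formal plus charge and one of its oxygens with a formal minus charge, and the molecule as a whole is neutral.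

Now look to the right. What has C7 become there? It has two partners, the ring and O5, and no hydrogen: this is a neutral carbene carbon. O5 has two single bonds, one to C7 and one to Si8, which makes it a silyloxy oxygen on the carbene.

Which bonds differ? Si8-O5 is the new bond. Si8-C7 is lost. C7-O5 drops to a single bond.

All energies are electronic energies in the gas phase; a reaction energy is the difference between the reactant and the product, each at its lowest located minimum; the geometries come from B3LYP-D3(BJ)/def2-SVP and stay the same at both levels. This step's reaction energy reads 25.6 kcal/mol at M06-2X/def2-TZVP and 26.4 kcal/mol at ωB97M-V/def2-TZVP, a shift of +0.8 kcal/mol. In this class, with 105 steps counted, the shift has its median at +0.6 kcal/mol; +0.3 kcal/mol to +0.8 kcal/mol holds eight of ten; among those counted, this step lies at the upper end of that span. As to a further step of the class, its reaction energy at M06-2X/def2-TZVP plus 0.6 kcal/mol stands for the one at ωB97M-V/def2-TZVP; 0.3 kcal/mol is the margin, as far as that span reaches from the median; it is the shift's spread that the margin measures: how near either level comes to the true value is another matter. For this step the rule yields 25.6 kcal/mol plus 0.6 kcal/mol, that is 26.2 kcal/mol; the calculation at ωB97M-V/def2-TZVP has 26.4 kcal/mol, 0.2 kcal/mol away, inside the margin.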